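`O=[C:8]([CH:5]=[N+:2]=[N-:1])[CH2:7]C1OCCO1>>[N:1]#[N:2].O=[C:8]=[CH:5][CH2:7]C1OCCO1`

`COC(OC)[CH2:7][C:8](=O)[CH:5]=[N+:2]=[N-:1]>>COC(OC)[CH2:7][CH:5]=[C:8]=O.[N:2]#[N:1]`

One class holds both reactions shown: taken from left to right as drawn, either one is a Wolff rearrangement.

One thing separates the two reactions: the group on C7. In the 1,3-dioxolan-2-yl member that group is a five-membered ring of three carbons and two oxygens, attached through the ring carbon that stands between the two oxygens. In the dimethoxymethyl member a single carbon carries two separate methoxy groups, and there is no ring.

The left-hand side of each reaction is one molecule, a diazo ketone: C5 carries the N2-N1 unit and is bonded to the carbonyl carbon C8, and C8 is bonded to C7. The right-hand side is two molecules: nitrogen, made up of N1 and N2, and a ketene with C8 standing between C5 and the oxygen.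

The same bonds change in both members. C7-C5 is new on the right-hand side, while C7-C8 and C5-N2 are gone. C8-C5 rises to a double bond, and N2-N1, drawn double on the left, is drawn triple on the right.

The changed group stands directly on C7, an atom whose bonds change, on both sides of each reaction. Its chain neighbour through C7 is C8 on the left-hand side and C5 on the right-hand side.

Either member's reaction energy is a difference between the separate, relaxed molecules of the two sides: right-hand side less left-hand side; reaction energies are ranked with their signs, the more negative being the lower, and not ranked at 1.0 kcal/mol or less apart; what is compared throughout is the electronic reaction energy in the gas phase; the four numbers rest on the structures optimised at B3LYP-D3(BJ)/def2-SVP.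

At B3LYP/def2-SVP, -26.1 kcal/mol is computed as the reaction energy of the 1,3-dioxolan-2-yl member, -25.2 kcal/mol as that of the dimethoxymethyl member: a difference of 0.9 kcal/mol, too close to call.

The reaction energies at B3LYP-D3(BJ)/def2-SVP are -23.7 kcal/mol (the 1,3-dioxolan-2-yl member) and -21.6 kcal/mol (the dimethoxymethyl member): a difference of 2.1 kcal/mol, and the 1,3-dioxolan-2-yl member lies lower.

Subtracting the 1,3-dioxolan-2-yl member's reaction energy from the dimethoxymethyl member's gives the energy of a formal exchange: the dimethoxymethyl member's reaction forwards, the 1,3-dioxolan-2-yl member's backwards.

The 1,3-dioxolan-2-yl member's reaction energy shifts by +2.4 kcal/mol between B3LYP/def2-SVP and B3LYP-D3(BJ)/def2-SVP; the dimethoxymethyl member's shifts by +3.6 kcal/mol; that takes the difference from +0.9 kcal/mol to +2.1 kcal/mol: a change of 1.2 kcal/mol.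

From 108 reactions of this class 135 pairs were formed and counted: the median sizes are 2.8 kcal/mol for the shift of a reaction energy and 0.5 kcal/mol for the change of a difference; in eight pairs out of ten the change stays at 0.9 kcal/mol or less; a lower member can be named at B3LYP/def2-SVP in 73 pairs: at B3LYP-D3(BJ)/def2-SVP the same member is lower in 49, the other in none, and the call is too close in 24; the pairs counted for the class include this pair.

If a pair is a new one of this class, the difference at B3LYP/def2-SVP is kept as the estimate at B3LYP-D3(BJ)/def2-SVP, with 0.9 kcal/mol either way covering eight cases out of ten; the lower member stays the lower in 49 of 73 pairs that can be ranked; single reaction energies are shifted at least twice as much, 2.8 kcal/mol against 0.5 kcal/mol in the median; the accuracy of either level is not what these counts test.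

The rule, applied to this pair, misses by 1.2 kcal/mol, outside the 0.9 kcal/mol allowed; at B3LYP/def2-SVP no lower member can be named, while at B3LYP-D3(BJ)/def2-SVP the 1,3-dioxolan-2-yl member lies lower.

How often such an estimate holds was counted on some computed cases of the class; for further cases it may hold less often.

With the geometries unchanged, a better level, ωB97M-V/def2-TZVP, gives reaction energies of -35.3 kcal/mol for the 1,3-dioxolan-2-yl member and -33.5 kcal/mol for the dimethoxymethyl member.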